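`FC(F)(F)/[CH:1]=[CH:4]/[CH:9]=[CH2:6].CCC(=O)/[CH:7]=[CH:3]/C`

C6-C3 and C1-C7 are the two bonds I have to make in `FC(F)(F)/[CH:1]=[CH:4]/[CH:9]=[CH2:6].CCC(=O)/[CH:7]=[CH:3]/C>>CCC(=O)[C@H:7]1[C@@H:1](C(F)(F)F)[CH:4]=[CH:9][CH2:6][C@@H:3]1C`. The step drawn here, read from left to right, is a Diels-Alder reaction. Nothing breaks outright. I read the rest off the drawing. C3-C7 drops to a single bond. C4-C1 drops to a single bond, and C6-C9 does too. C9-C4 rises to a double bond.

Now the partners. The diene `[CH2:6]=[CH:9]/[CH:4]=[CH:1]/C(F)(F)F` brings C1, C4, C9 and C6. C1 carries the trifluoromethyl group, and C6 is the methylene end. The other partner, `C/[CH:3]=[CH:7]/C(=O)CC`, brings C7 and C3. C7 carries the propanoyl group, and C3 carries the methyl group. The product has a new ring of six carbons.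

At the saddle point the reacting atoms form a ring of six atoms, and the shape is endo, with the carbonyl of the propanoyl group s-cis to the C3-C7 double bond. The saddle point and the minima on both sides were optimised at B3LYP-D3(BJ)/def2-SVP. Every other level is a single point on those structures. That leaves me three questions. How high is the barrier at the geometry's own level? How far does that number shift at each other level? What happens to the reaction energy from level to level?

I fix the convention now: unless something else is named, an energy here is an electronic energy at B3LYP-D3(BJ)/def2-SVP in the gas phase and a barrier is counted from the separated molecules.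

I take the shifts before the barriers. I keep the basis set and switch the functional, and in electronic energy in the gas phase, the change from B3LYP-D3(BJ)/def2-SVP to PBE0-D3(BJ)/def2-SVP//B3LYP-D3(BJ)/def2-SVP lowers the barrier, counted from the separated molecules, by 1.5 kcal/mol. I keep that functional and take a second basis set, and in electronic energy in the gas phase, the change from B3LYP-D3(BJ)/def2-SVP to PBE0-D3(BJ)/def2-TZVP//B3LYP-D3(BJ)/def2-SVP raises the barrier, counted from the separated molecules, by 3.3 kcal/mol. Back on the basis set I started from, with a third functional, in electronic energy in the gas phase, the change from B3LYP-D3(BJ)/def2-SVP to ωB97X-D/def2-SVP//B3LYP-D3(BJ)/def2-SVP raises the barrier, counted from the separated molecules, by 4.0 kcal/mol. With that third functional and the second basis set, in electronic energy in the gas phase, the change from B3LYP-D3(BJ)/def2-SVP to ωB97X-D/def2-TZVP//B3LYP-D3(BJ)/def2-SVP raises the barrier, counted from the separated molecules, by 9.4 kcal/mol. A third basis set remains for that functional, and in electronic energy in the gas phase, the change from B3LYP-D3(BJ)/def2-SVP to ωB97X-D/6-311+G(d,p)//B3LYP-D3(BJ)/def2-SVP raises the barrier, counted from the separated molecules, by 7.3 kcal/mol.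

Now the barriers themselves, in that same order. The calculation starts me off with a 9.4 kcal/mol barrier at B3LYP-D3(BJ)/def2-SVP in the gas phase, in electronic energy, above the separated molecules. Next stands a 7.9 kcal/mol barrier at PBE0-D3(BJ)/def2-SVP//B3LYP-D3(BJ)/def2-SVP in the gas phase, in electronic energy, above the separated molecules. Then comes a 12.7 kcal/mol barrier at PBE0-D3(BJ)/def2-TZVP//B3LYP-D3(BJ)/def2-SVP in the gas phase, in electronic energy, above the separated molecules. After it I write down a 13.4 kcal/mol barrier at ωB97X-D/def2-SVP//B3LYP-D3(BJ)/def2-SVP in the gas phase, in electronic energy, above the separated molecules. Then I have an 18.8 kcal/mol barrier at ωB97X-D/def2-TZVP//B3LYP-D3(BJ)/def2-SVP in the gas phase, in electronic energy, above the separated molecules. The last of them is a 16.7 kcal/mol barrier at ωB97X-D/6-311+G(d,p)//B3LYP-D3(BJ)/def2-SVP in the gas phase, in electronic energy, above the separated molecules.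

That leaves the two ends of the step. What separates the product from the two reactants, level by level? I begin with a -41.8 kcal/mol reaction energy at B3LYP-D3(BJ)/def2-SVP in the gas phase, in electronic energy, between the separate, relaxed molecules of the two sides. Next I note a -51.3 kcal/mol reaction energy at PBE0-D3(BJ)/def2-SVP//B3LYP-D3(BJ)/def2-SVP in the gas phase, in electronic energy, between the separate, relaxed molecules of the two sides. Then comes a -42.6 kcal/mol reaction energy at PBE0-D3(BJ)/def2-TZVP//B3LYP-D3(BJ)/def2-SVP in the gas phase, in electronic energy, between the separate, relaxed molecules of the two sides. The third functional opens with a -49.8 kcal/mol reaction energy at ωB97X-D/def2-SVP//B3LYP-D3(BJ)/def2-SVP in the gas phase, in electronic energy, between the separate, relaxed molecules of the two sides. Then stands a -40.3 kcal/mol reaction energy at ωB97X-D/def2-TZVP//B3LYP-D3(BJ)/def2-SVP in the gas phase, in electronic energy, between the separate, relaxed molecules of the two sides. I close on a -42.8 kcal/mol reaction energy at ωB97X-D/6-311+G(d,p)//B3LYP-D3(BJ)/def2-SVP in the gas phase, in electronic energy, between the separate, relaxed molecules of the two sides.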